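The left side of `c1ccc([N+:3](=[CH2:4])[O-:2])cc1.O=C[CH:7]=[CH2:1]>>O=C[C@@H:7]1[O:2][N:3](c2ccccc2)[CH2:4][CH2:1]1` has a phenyl group on N3, next to O2 and the methylene carbon C4, while the formyl group stands on C7, next to the terminal methylene carbon C1. C4-C1 and O2-C7 are the two bonds that form. The ring of the product holds five atoms. The step drawn here, read from left to right, is a 1,3-dipolar cycloaddition of a nitrone to an alkene.

From these structures the forecaster reasoned that the dipole should have only limited conjugation, with no phenyl group on its carbon. The barrier should then be lower than for a fully aryl-substituted nitrone. The phenyl group on N3 was thought to raise the filled orbital of the dipole slightly. For the energy of the whole step, the forecaster reasoned that trading two pi bonds for two sigma bonds should release energy. It reasoned that the activated alkene and the unsubstituted nitrone carbon should add to that release, since little conjugation would be lost.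

What follows is electronic energy at ωB97M-V/def2-TZVP on geometries from B3LYP-D3(BJ)/def2-SVP in the gas phase, with each barrier counted from the separated molecules, wherever nothing else is named. The transition state computed for this step is the endo one. The calculation gives a 5.8 kcal/mol barrier in electronic energy above the separated molecules at ωB97M-V/def2-TZVP//B3LYP-D3(BJ)/def2-SVP in the gas phase. The blind forecast of 13.0 kcal/mol for the barrier in electronic energy above the separated molecules at ωB97M-V/def2-TZVP//B3LYP-D3(BJ)/def2-SVP in the gas phase came out 7.2 kcal/mol too high.

The same saddle point carries other numbers once the kind of energy is changed. With zero-point energy included, the count comes to a 7.7 kcal/mol barrier in electronic energy with zero-point energy above the separated molecules at ωB97M-V/def2-TZVP//B3LYP-D3(BJ)/def2-SVP in the gas phase. The enthalpy of activation is the difference in enthalpy between the transition state and the starting point, with zero-point and thermal energy added to the electronic energy on both sides. Its value here is a 7.0 kcal/mol barrier in enthalpy above the separated molecules at ωB97M-V/def2-TZVP//B3LYP-D3(BJ)/def2-SVP in the gas phase. Free energy in the harmonic treatment yields a 20.1 kcal/mol barrier in free energy (harmonic, 1 atm) above the separated molecules at ωB97M-V/def2-TZVP//B3LYP-D3(BJ)/def2-SVP in the gas phase. Treating the low modes after Grimme yields a 20.9 kcal/mol barrier in free energy (low modes after Grimme, 1 atm) above the separated molecules at ωB97M-V/def2-TZVP//B3LYP-D3(BJ)/def2-SVP in the gas phase. The other standard state brings an 18.2 kcal/mol barrier in free energy (harmonic, 1 M) above the separated molecules at ωB97M-V/def2-TZVP//B3LYP-D3(BJ)/def2-SVP in the gas phase, and with the Grimme treatment a 19.0 kcal/mol barrier in free energy (low modes after Grimme, 1 M) above the separated molecules at ωB97M-V/def2-TZVP//B3LYP-D3(BJ)/def2-SVP in the gas phase.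

The count can also start from the complex of the two partners. That start gives a 12.1 kcal/mol barrier in electronic energy above the complex of the two partners at ωB97M-V/def2-TZVP//B3LYP-D3(BJ)/def2-SVP in the gas phase. In free energy with the Grimme treatment, the same start gives a 14.3 kcal/mol barrier in free energy (low modes after Grimme, 1 atm) above the complex of the two partners at ωB97M-V/def2-TZVP//B3LYP-D3(BJ)/def2-SVP in the gas phase. Counted from the complex of the two partners the barrier in electronic energy at B3LYP-D3(BJ)/def2-SVP in the gas phase is 8.7 kcal/mol higher than counted from the separated molecules. The depth of the complex is no sharp number here: in a double-zeta basis close partners borrow each other's basis functions, and that lowers both the complex and the transition state by a few kcal/mol against the separated molecules.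

The step leads to `O=C[C@H]1CCN(c2ccccc2)O1`. The step has a -37.3 kcal/mol reaction energy in electronic energy between the separate, relaxed molecules of the two sides at ωB97M-V/def2-TZVP//B3LYP-D3(BJ)/def2-SVP in the gas phase. The blind forecast of -31.0 kcal/mol for the reaction energy in electronic energy between the separate, relaxed molecules of the two sides at ωB97M-V/def2-TZVP//B3LYP-D3(BJ)/def2-SVP in the gas phase came out 6.3 kcal/mol too high. The path has a -29.7 kcal/mol reaction energy in electronic energy between the minima at the two ends of the path at ωB97M-V/def2-TZVP//B3LYP-D3(BJ)/def2-SVP in the gas phase. The path also has a -25.0 kcal/mol reaction energy in electronic energy between the minima at the two ends of the path at B3LYP-D3(BJ)/def2-SVP in the gas phase.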